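`CC[C:9](=[O:6])/[CH:4]=[C:8](/C)[O:3][C:5](=O)C1OCCO1`

A forecaster shown only the two structures would start from the acyl carbon C5 and the two oxygen atoms of the dicarbonyl framework. The step as drawn is `CC[C:9](=[O:6])/[CH:4]=[C:8](/C)[O:3][C:5](=O)C1OCCO1>>CC/[C:9]([O:6][C:5](=O)C1OCCO1)=[CH:4]/[C:8](C)=[O:3]`. As drawn, from left to right, this step is a 1,5-shift of an acyl group between the two oxygens of an enol ester of a 1,3-dicarbonyl compound.

In the reactant, C5 is bonded to O3, and O3 is bonded to C8, which carries a methyl group and a double bond to C4. From C4 the chain goes on to C9, which bears an ethyl group and the carbonyl oxygen O6. Besides O3, C5 carries its own carbonyl oxygen and a dioxolane ring, and neither of these is touched in the step as drawn. In the product, C5 is bonded to O6, and O3 is the carbonyl oxygen of a methyl ketone. So O6-C5 forms and O3-C5 breaks. Along the chain, C9-C4 and C8-O3 each rise to a double bond, while O6-C9 and C4-C8 each drop to a single bond.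

The forecaster reasoned that the conjugated framework would simply shift its double bonds while the acyl group walked between the oxygens. The forecaster pictured a concerted step in which O6 attacked C5 as O3-C5 lengthened. The forecaster thought that C5 would pass through a roughly tetrahedral arrangement bound to both oxygens at once. The forecaster argued that the two ends differed only in an ethyl versus a methyl group, so the step should be close to thermoneutral. Both partial bonds to C5 should then be of similar length. Each should be stretched beyond a normal ester bond and should stay short of a nonbonded contact. The forecaster expected a central transition state that leaned neither way. The forecaster assumed that the dioxolane ring would make C5 somewhat more electrophilic. That should ease the attack slightly. The forecaster judged the height of the barrier by concerted acyl migrations of this kind and by the near-equal ends.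

The calculation begins with geometry. The saddle point between the two structures has a single imaginary frequency of 309i cm-1. The path opens with O3-C5 at 1.37 Å at the reactant end of the path and ends with O6-C5 at 1.37 Å at the product end of the path, the two ester bonds of the drawn structures. Between these ends, the optimised structure places O6-C5 at 1.67 Å at the transition state, and the forecast of 1.90 Å for O6-C5 came out 0.23 Å too long. The O3 side of the acyl carbon shows O3-C5 at 1.67 Å. The forecast of 1.90 Å for O3-C5 came out 0.23 Å too long.

The electronic description comes next. Charges are IAO charges and bond orders are Wiberg bond orders in the IAO basis, at B3LYP-D3(BJ)/def2-SVP. The two bonds at the acyl carbon have a bond order of 0.53 for O6-C5 at the transition state and a bond order of 0.54 for O3-C5. The carbon-carbon links of the chain show a bond order of 1.36 for C9-C4 and a bond order of 1.36 for C4-C8. The carbon-oxygen links of the chain show a bond order of 1.38 for C8-O3 and a bond order of 1.38 for O6-C9. The acyl carbon carries a charge of 0.50 e on C5 at the reactant end of the path and a charge of 0.50 e on C5 at the transition state. The incoming oxygen has a charge of -0.43 e on O6 at the reactant end of the path and a charge of -0.37 e on O6 at the transition state. The outgoing oxygen has a charge of -0.32 e on O3 at the reactant end of the path and a charge of -0.36 e on O3 at the transition state.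

How far has each bond come? O6-C5 has made 52% of its change in bond order, and O3-C5 has made 47% of its change in bond order. The two forming and breaking bonds have made 50% of their change in bond order on average. O6-C5 makes up 50% of the stretching of the two forming and breaking bonds in the imaginary mode, and O3-C5 makes up 50% of the stretching of the two forming and breaking bonds in the imaginary mode. As for the look of the saddle point, the blind forecast that the transition state would be central holds: the transition state is central.

That leaves the energies. Energies are given in electronic energy at ωB97M-V/def2-TZVP//B3LYP-D3(BJ)/def2-SVP in the gas phase, unless something else is named, and a barrier is counted from the minimum at the reactant end of the path. The step as a whole comes with a reaction energy in electronic energy between the minima at the two ends of the path at ωB97M-V/def2-TZVP//B3LYP-D3(BJ)/def2-SVP in the gas phase that comes to 0.2 kcal/mol. To pass the saddle point, the molecule has to cross a barrier in electronic energy above the minimum at the reactant end of the path at ωB97M-V/def2-TZVP//B3LYP-D3(BJ)/def2-SVP in the gas phase that comes to 11.4 kcal/mol. The blind forecast of 27.0 kcal/mol for the barrier in electronic energy above the minimum at the reactant end of the path at ωB97M-V/def2-TZVP//B3LYP-D3(BJ)/def2-SVP in the gas phase came out 15.6 kcal/mol too high.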